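In `[CH3:4][OH:6].C[C:9](C)=[N:3]CC#N>>[CH2:4]=[O:6].C[CH:9](C)[NH:3]CC#N`, each reacting atom carries its groups in plain view. The left side holds two molecules, the alcohol `[CH3:4][OH:6]` and the imine `C[C:9](C)=[N:3]CC#N`. In the alcohol, carbon C4 bears H4 and two further hydrogens and is joined by a single bond to O6, and O6 bears H6. In the imine, C9 bears two methyl groups and is joined by a double bond to N3, and N3 bears a methylene group whose other neighbour is the carbon of the cyano group.

The step drawn here, read from left to right, is an uncatalysed transfer of two hydrogens from an alcohol to an imine.

Which hydrogens take part? Of the three on C4, the one that moves is called H4. The only hydrogen on O6 is H6. The two unnamed hydrogens stay on C4.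

Which bonds break? H4-C4 breaks, and O6-H6 breaks. Both of these bonds belong to the alcohol.

Which bonds form? H4-C9 forms at the carbon end of the imine's double bond, and H6-N3 forms at its nitrogen end. The hydrogen that stood on carbon ends on carbon, and the hydrogen that stood on oxygen ends on nitrogen.

What becomes of the bonds between the heavier atoms? C4-O6 rises to a double bond, and C9-N3 drops to a single bond. The methyl groups, the methylene group and the cyano group stand outside the list of changes.

What stands on the right? One product is formaldehyde, `[CH2:4]=[O:6]`, in which C4 now bears a double bond to O6 and O6 bears no hydrogen. The other is the amine `C[CH:9](C)[NH:3]CC#N`, in which C9 now bears the former H4 and N3 now bears the former H6.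

B3LYP-D3(BJ)/def2-SVP, gas phase, for energies, geometries and harmonic frequencies alike; in this class two molecules meet at the saddle point, and both barriers count from the separated molecules.

Added here is the change in zero-point energy, the energy that a molecule's vibrations keep even at absolute zero.

This reaction's barrier: 18.8 kcal/mol in electronic energy, 17.8 kcal/mol with zero-point energy; the correction is -1.0 kcal/mol.

Over 76 counted reactions of the class: a median of -1.3 kcal/mol, -2.0 kcal/mol to -0.7 kcal/mol for four in five.

Among these reactions a correction of -1.3 kcal/mol brought the electronic barrier to the one with zero-point energy, within a margin of 0.7 kcal/mol, in at least four cases in five.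

What the median correction gives here, 17.5 kcal/mol, misses the computed 17.8 kcal/mol by 0.3 kcal/mol: inside the margin. B3LYP-D3(BJ)/def2-SVP puts this step's electronic barrier too low: on the same geometries ωB97M-V/def2-TZVP gives 30.2 kcal/mol.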